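The bonds at stake stand in the drawing itself, `C[C:9](=[S:2])[O:7][c:8]1ccccc1-c1cc(F)cc(F)c1>>C[C:9]([S:2][c:8]1ccccc1-c1cc(F)cc(F)c1)=[O:7]`: C8-S2 forms and C8-O7 breaks. C9 stays bonded to both S2 and O7, yet C9-S2 drops to a single bond and O7-C9 rises to a double bond. As drawn, from left to right, this step is a 1,3 shift of an aryl group from oxygen to sulfur in O-aryl thiono compounds. The ring carbon C8 has to exchange its oxygen for sulfur, and the ring carbon beside it carries a second benzene ring with two fluorine atoms.

What has to be known before any barrier is worth quoting? Where the structures come from, to begin with. The saddle point and the minima on both sides were optimised at B3LYP-D3(BJ)/def2-SVP in gas phase, and every other level below is a single point on those geometries. The next thing to ask is how high the saddle point stands at the geometry's own level, and what the two ends of the step are worth. What follows is electronic energy at B3LYP-D3(BJ)/def2-SVP in the gas phase, with each barrier counted from the reactant at its lowest located minimum, wherever nothing else is named. For this rearrangement the calculation gives a barrier of 41.8 kcal/mol at B3LYP-D3(BJ)/def2-SVP in the gas phase, in electronic energy, above the reactant at its lowest located minimum. The step as a whole carries a reaction energy of -9.7 kcal/mol at B3LYP-D3(BJ)/def2-SVP in the gas phase, in electronic energy, between the reactant and the product, each at its lowest located minimum.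

A sceptic stops here. A barrier is always a barrier at some level, so how far does this one differ once the level is changed and the structures are kept? Start with the basis set. On the same structures the calculation yields a barrier of 39.7 kcal/mol at B3LYP-D3(BJ)/def2-TZVP//B3LYP-D3(BJ)/def2-SVP in the gas phase, in electronic energy, above the reactant at its lowest located minimum. Set against B3LYP-D3(BJ)/def2-SVP, B3LYP-D3(BJ)/def2-TZVP//B3LYP-D3(BJ)/def2-SVP lowers the barrier, counted from the reactant at its lowest located minimum, by 2.1 kcal/mol; both barriers are in electronic energy in the gas phase. For the two ends of the step there is a reaction energy of -12.2 kcal/mol at B3LYP-D3(BJ)/def2-TZVP//B3LYP-D3(BJ)/def2-SVP in the gas phase, in electronic energy, between the reactant and the product, each at its lowest located minimum.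

What happens when the basis set stays as it is and the functional is exchanged? Two further levels answer that question, and each has to be read on its own terms. The saddle point now carries a barrier of 46.8 kcal/mol at M06-2X/def2-TZVP//B3LYP-D3(BJ)/def2-SVP in the gas phase, in electronic energy, above the reactant at its lowest located minimum. Set against B3LYP-D3(BJ)/def2-SVP, M06-2X/def2-TZVP//B3LYP-D3(BJ)/def2-SVP raises the barrier, counted from the reactant at its lowest located minimum, by 5.0 kcal/mol; both barriers are in electronic energy in the gas phase. The two ends of the step are now set apart by a reaction energy of -9.4 kcal/mol at M06-2X/def2-TZVP//B3LYP-D3(BJ)/def2-SVP in the gas phase, in electronic energy, between the reactant and the product, each at its lowest located minimum.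

One level remains to be checked. Here the saddle point carries a barrier of 44.1 kcal/mol at ωB97X-D/def2-TZVP//B3LYP-D3(BJ)/def2-SVP in the gas phase, in electronic energy, above the reactant at its lowest located minimum. Set against B3LYP-D3(BJ)/def2-SVP, ωB97X-D/def2-TZVP//B3LYP-D3(BJ)/def2-SVP raises the barrier, counted from the reactant at its lowest located minimum, by 2.3 kcal/mol; both barriers are in electronic energy in the gas phase. The last number a careful reader needs is the one for the ends of the step, a reaction energy of -11.5 kcal/mol at ωB97X-D/def2-TZVP//B3LYP-D3(BJ)/def2-SVP in the gas phase, in electronic energy, between the reactant and the product, each at its lowest located minimum.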